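`C[Si:1](C)(C)[C:3](c1cc(F)cc(F)c1)=[O:5]`

A trimethylsilyl group and a difluorophenyl ring sit on the same carbonyl carbon, C3, in the reaction as drawn: `C[Si:1](C)(C)[C:3](c1cc(F)cc(F)c1)=[O:5]>>C[Si:1](C)(C)[O:5][C:3]c1cc(F)cc(F)c1`. As drawn, from left to right, this step is a 1,2-shift of silicon from carbon to oxygen in an acylsilane.

What does each reacting atom carry in the reactant? C3 has three neighbours: Si1, O5 and one carbon of the ring, and its bond to O5 is drawn double. O5 is bonded to C3 alone. Si1 has four neighbours: three methyl groups and C3. The molecule carries no formal charge.

What sits on the ring? Two fluorine atoms stand on it, each meta to the ring carbon that holds C3, and the other three ring positions carry hydrogen. Both positions flanking the ring carbon that holds C3 are among those three. The ring and its fluorine atoms are drawn alike on both sides of the arrow, and so are the three methyl groups on Si1.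

Which bonds change? Three bonds do, all among the same three atoms. Si1-O5 forms. Si1-C3 breaks. C3-O5 drops to a single bond.

What is new in the product? A chain now runs from Si1 through O5 to C3. O5 bears Si1 and C3, and Si1 has O5 as its fourth neighbour. C3 bears two neighbours, O5 and the ring, with no hydrogen: as drawn it is a neutral carbene carbon.

Electronic energies in the gas phase, barriers from the reactant at its lowest located minimum; both levels on geometries from B3LYP-D3(BJ)/def2-SVP.

+2.1 kcal/mol: by so much this step's barrier moves from B3LYP/def2-SVP, 34.0 kcal/mol, to B3LYP-D3(BJ)/def2-SVP, 36.1 kcal/mol. Of its class 43 steps are computed alike: for them that move has a median of +1.4 kcal/mol, and eight of ten lie between +0.5 kcal/mol and +2.1 kcal/mol: this step lies at the upper edge of that span. What to allow for on a next step of this class computed alike: 0.9 kcal/mol around the barrier at B3LYP/def2-SVP with the class's median added, as in eight of ten or more of these steps. For this step too the sum came within the allowance: 35.4 kcal/mol, 0.7 kcal/mol from its barrier at B3LYP-D3(BJ)/def2-SVP; taken as it is, the barrier at B3LYP/def2-SVP misses that at B3LYP-D3(BJ)/def2-SVP by 2.1 kcal/mol; this step is itself among the 43 steps counted.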